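`O=C1CC[N+:1](=[CH2:7])[N-:9]1.CC(C)([N+](=O)[O-])[CH:3]=[O:6]`

How much does the barrier of this step depend on the level of theory?

The bonds to make are C7-C3 and N9-O6, and both can be read from the reaction as drawn: `O=C1CC[N+:1](=[CH2:7])[N-:9]1.CC(C)([N+](=O)[O-])[CH:3]=[O:6]>>CC(C)([N+](=O)[O-])[C@H:3]1[CH2:7][N:1]2CCC(=O)[N:9]2[O:6]1`. Nothing breaks outright. C7-N1 drops to a single bond, and C3-O6 drops to a single bond. Look at the partners in turn. The left one has a five-membered ring with N1 and N9 side by side, a carbonyl group joined to N9, and the methylene carbon C7 on N1. N1 carries the positive formal charge and N9 the negative one. The right partner is an aldehyde: C3 bears O6 and a carbon with two methyl groups and a nitro group. Joining C7 to C3 and N9 to O6 closes a new five-membered ring of C3, C7, N1, N9 and O6.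

As drawn, from left to right, this step is a 1,3-dipolar cycloaddition of an azomethine imine to a carbonyl group. This way round is one of two ways in which these two partners could add; calculation alone does not settle which way such partners take in an experiment.

The saddle point of this step, an exo transition state, and the minima on both sides were optimised at B3LYP-D3(BJ)/def2-SVP, in gas phase. Every other level here is a single point on those structures. What does each level give for the barrier? And what does each give for the energy of the product side against the reactants?

Unless something else is named, barriers are counted from the separated molecules and given in electronic energy, in the gas phase, at B3LYP-D3(BJ)/def2-SVP. The level of the geometry comes first. There the step has a barrier that comes to 9.5 kcal/mol above the separated molecules, in electronic energy at B3LYP-D3(BJ)/def2-SVP in the gas phase. Next comes a change of basis set alone, and the calculation now arrives at a barrier that comes to 7.8 kcal/mol above the separated molecules, in electronic energy at B3LYP-D3(BJ)/6-31G(d)//B3LYP-D3(BJ)/def2-SVP in the gas phase. Then come the other functionals, one after the other. With a second functional on the original basis set, the step has a barrier that comes to 6.6 kcal/mol above the separated molecules, in electronic energy at PBE0-D3(BJ)/def2-SVP//B3LYP-D3(BJ)/def2-SVP in the gas phase. A third functional, on a third basis set, yields a barrier that comes to 12.7 kcal/mol above the separated molecules, in electronic energy at ωB97M-V/def2-TZVP//B3LYP-D3(BJ)/def2-SVP in the gas phase.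

Now the two sides of the reaction against each other, in the same order of levels. The step comes with a 7.2 kcal/mol reaction energy between the separate, relaxed molecules of the two sides, in electronic energy at B3LYP-D3(BJ)/def2-SVP in the gas phase. The change of basis set brings a 5.8 kcal/mol reaction energy between the separate, relaxed molecules of the two sides, in electronic energy at B3LYP-D3(BJ)/6-31G(d)//B3LYP-D3(BJ)/def2-SVP in the gas phase. The second functional brings a -0.4 kcal/mol reaction energy between the separate, relaxed molecules of the two sides, in electronic energy at PBE0-D3(BJ)/def2-SVP//B3LYP-D3(BJ)/def2-SVP in the gas phase, and the third functional with its basis set brings a 1.8 kcal/mol reaction energy between the separate, relaxed molecules of the two sides, in electronic energy at ωB97M-V/def2-TZVP//B3LYP-D3(BJ)/def2-SVP in the gas phase.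

Last, the shifts of the barrier, counted from the level of the geometry, again in that order. For the basis set, going from B3LYP-D3(BJ)/def2-SVP to B3LYP-D3(BJ)/6-31G(d)//B3LYP-D3(BJ)/def2-SVP, in electronic energy in the gas phase, lowers the barrier, counted from the separated molecules, by 1.7 kcal/mol. For the second functional, going from B3LYP-D3(BJ)/def2-SVP to PBE0-D3(BJ)/def2-SVP//B3LYP-D3(BJ)/def2-SVP, in electronic energy in the gas phase, lowers the barrier, counted from the separated molecules, by 2.9 kcal/mol. For the third functional with its basis set, going from B3LYP-D3(BJ)/def2-SVP to ωB97M-V/def2-TZVP//B3LYP-D3(BJ)/def2-SVP, in electronic energy in the gas phase, raises the barrier, counted from the separated molecules, by 3.2 kcal/mol.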